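`C[N:1]([CH:8]=[O:2])[Si:3](C)(C)C>>C/[N:1]=[CH:8]/[O:2][Si:3](C)(C)C`

`CC(C)[C:8](=[O:2])[N:1](C)[Si:3](C)(C)C>>CC(C)/[C:8]([O:2][Si:3](C)(C)C)=[N:1]\C`

As drawn, from left to right, either reaction is a 1,3-shift of a silyl group from nitrogen to oxygen.

One change separates the two structures: the group on C8 is a hydrogen atom in the hydrogen member and an isopropyl group in the isopropyl member. Each reactant is an amide. C8 is the carbonyl carbon, double-bonded to O2 and single-bonded to N1, and N1 carries a methyl group plus a trimethylsilyl group attached through Si3. Both reactions do the same thing to the same atoms: the Si3-O2 bond forms and the Si3-N1 bond breaks. The three methyl groups stay on Si3, and the methyl group on N1 stays put. In the drawing, N1-C8 rises to a double bond and C8-O2 drops to a single bond. The varied group sits on C8, the atom between N1 and O2. C8 keeps its three neighbours throughout, gaining and losing none, and the varied group stands next to the two atoms that exchange Si3, one bond out from the atom joining them. Each product is a silyl imidate: N1, still bearing its methyl group, is double-bonded to C8, and C8 holds O2, which now carries the trimethylsilyl group, along with the hydrogen atom or the isopropyl group.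

Both kinds of energy are computed on one set of geometries, optimised at B3LYP-D3(BJ)/def2-SVP, with the harmonic frequencies from there; at 1.0 kcal/mol or less a gap counts as too close to call; either member's barrier starts from the reactant at its lowest located minimum; all barriers here come from one level, B3LYP-D3(BJ)/def2-SVP, in the gas phase; 298.15 K and 1 atm, ideal gas, are the conditions of the free energies.

The barriers in electronic energy are 21.4 kcal/mol for the hydrogen member and 17.0 kcal/mol for the isopropyl member: the two lie 4.4 kcal/mol apart, and the isopropyl member has the lower barrier.

The hydrogen member's barrier stands at 21.2 kcal/mol and the isopropyl member's at 15.8 kcal/mol in free energy; between the two lies a gap of 5.4 kcal/mol, the isopropyl member being the lower.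

The change from electronic energy to free energy moves the hydrogen member's barrier by -0.2 kcal/mol and the isopropyl member's by -1.2 kcal/mol; taken as the isopropyl member's barrier less the hydrogen member's, the gap is -4.4 kcal/mol in electronic energy and -5.4 kcal/mol in free energy, a move of 1.0 kcal/mol.

With 236 pairs of 163 reactions of this class counted, barriers move by 0.6 kcal/mol in the median, gaps by 0.5 kcal/mol, each taken without its sign; in eight of ten pairs the gap moves by 1.2 kcal/mol at most; of the 158 pairs whose gap is called in electronic energy, the order in free energy is the same in 127, the reverse in 2 and too close to call in 29; this pair is among those counted.

When a further pair of the class is taken up, the gap in free energy is usually found within 1.2 kcal/mol of the gap in electronic energy; the barriers themselves move somewhat further: 0.6 kcal/mol in the median against 0.5 kcal/mol, less than twice as far; the 1.2 kcal/mol comes from the spread of the gaps' moves and says nothing of the error of the harmonic treatment.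

With 1.0 kcal/mol, the move of this pair's gap lies within the allowance of 1.2 kcal/mol; the pair's order holds: the isopropyl member has the lower barrier in electronic energy and in free energy.

How often such an estimate holds was counted on some computed cases of the class; for further cases it may hold less often.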